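As a bench chemist I start with the bonds to make and break, read by their atom labels off the drawing: `Br[C:8]([CH:4]=[CH2:2])=[CH2:3].c1coc([CH:9]=[S:5])n1>>Br[C:8]1=[CH:4][CH2:2][C@H:9](c2ncco2)[S:5][CH2:3]1`. As drawn, from left to right, this step is a hetero-Diels-Alder reaction of a diene with a thiocarbonyl compound. On the left stand two molecules: `[CH2:2]=[CH:4][C:8](=[CH2:3])Br`, a four-carbon diene carrying one bromine, and `[S:5]=[CH:9]c1ncco1`, a thiocarbonyl compound whose carbon-sulfur double bond is C9-S5. On the right stands one molecule, `Br[C:8]1=[CH:4][CH2:2][C@H:9](c2ncco2)[S:5][CH2:3]1`, a six-membered ring of five carbons and one sulfur. Two bonds form: C2-C9 joins one methylene end of the diene to the thiocarbonyl carbon, and C3-S5 joins the other methylene end to the sulfur. Nothing comes apart completely. C2-C4 and C8-C3, the two drawn double bonds of the diene, each drop to a single bond, and C9-S5 drops to a single bond as well. C4-C8, the drawn single bond of the diene, rises to a double bond. C2 and C3 are bare methylene ends. Bromine sits on C8, which puts it on the ring double bond of the product. The oxazole ring sits on C9, attached through its carbon between oxygen and nitrogen, and C9 also carries one hydrogen. On the product side C9 is a stereocentre, drawn as one configuration. A reaction energy here is the product side's energy less the reactant side's, taken between the separate, relaxed molecules of the two sides; in this class two molecules become one; the level is B3LYP-D3(BJ)/def2-SVP in the gas phase, for geometries and harmonic frequencies too. The electronic reaction energy of this step, -40.9 kcal/mol, becomes -36.7 kcal/mol with zero-point energy: the correction amounts to +4.2 kcal/mol. Every vibration keeps some energy even at absolute zero, its zero-point energy, and the correction is the change of that energy; one molecule made from two has more vibrations than the two had together. Class aside, over 30,156 computed steps in which two molecules become one, none larger than 28 non-hydrogen atoms, the corrections have their median at +4.5 kcal/mol; +3.4 kcal/mol to +5.6 kcal/mol holds four in five; so the rule by the count of molecules reads, for a step of no known class: its electronic reaction energy plus 4.5 kcal/mol, with 1.1 kcal/mol as the margin. That count is mostly of cycloadditions, though, and a whole class of any kind can lie outside its margin. For the 160 steps counted in this class alone the correction has a median of +3.9 kcal/mol and spans +3.1 kcal/mol to +4.7 kcal/mol in four cases of five; this step's own correction lies inside that range. The class's own rule puts the reaction energy with zero-point energy of a further step of the class at its electronic reaction energy plus 3.9 kcal/mol, margin 0.8 kcal/mol, that range's farthest reach from its median, which covers at least four in five of the counted steps; the margins told here describe the correction's spread, not the reaction energy's accuracy. This step by the count of molecules: -36.4 kcal/mol, against -36.7 kcal/mol from the calculation, a gap of 0.3 kcal/mol, inside the count's margin of 1.1 kcal/mol. Worked with the class's median, -40.9 kcal/mol plus 3.9 kcal/mol comes to -37.0 kcal/mol, which lies 0.3 kcal/mol from the computed -36.7 kcal/mol, inside the class's margin of 0.8 kcal/mol; of the two rules neither lands nearer.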